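`[CH3:9][OH:6].COc1cccc(C[CH:7]=[O:2])c1>>[CH2:9]=[O:6].COc1cccc(C[CH2:7][OH:2])c1`

`[CH3:9][OH:6].N#Cc1ccc(C[CH:7]=[O:2])cc1>>[CH2:9]=[O:6].N#Cc1ccc(C[CH2:7][OH:2])cc1`

Each of the two reactions drawn here, read from left to right, is an uncatalysed transfer of two hydrogens from an alcohol to a carbonyl group.

The single change between the two structures is one substituent on the benzene ring. The 3-methoxyphenyl member carries a methoxy group, the 4-cyanophenyl member a cyano group. The ring of each aldehyde also bears a side chain of two carbons: a methylene carbon bonded to the ring, and the aldehyde carbon C7, which has a double bond to O2. In the 3-methoxyphenyl member the methoxy group stands meta to that side chain; in the 4-cyanophenyl member the cyano group stands para to it. Neither group lies on a reacting atom or next to one: the ring and the methylene carbon separate each from C7. The other reactant, methanol, is the same in both members, with H9 on C9 and H6 on O6. In both reactions H9-C9 and O6-H6 break, while H9-C7 and H6-O2 form. C9-O6 rises to a double bond and C7-O2 drops to a single bond. The products are formaldehyde, common to both members, and a primary alcohol that keeps the ring and its substituent: `COc1cccc(CCO)c1` for the 3-methoxyphenyl member and `N#Cc1ccc(CCO)cc1` for the 4-cyanophenyl member.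

One set of geometries, from B3LYP-D3(BJ)/def2-SVP, serves both kinds of energy, and the harmonic frequencies come from there too; two barriers that lie 1.0 kcal/mol or less apart count as too close to call; either member's barrier starts from the separated molecules; the barriers are given at B3LYP-D3(BJ)/def2-SVP, in the gas phase, all of them; a free energy here means 298.15 K and an ideal gas at 1 atm for every molecule; two freely moving molecules have become one body at the saddle point, which trades translation and rotation for vibration, and the free energy counts this trade where the electronic energy does not. For the 3-methoxyphenyl member the barrier in electronic energy is 21.3 kcal/mol, for the 4-cyanophenyl member it is 19.7 kcal/mol, a gap of 1.6 kcal/mol with the 4-cyanophenyl member as the lower. The barriers in free energy are 31.0 kcal/mol for the 3-methoxyphenyl member and 30.0 kcal/mol for the 4-cyanophenyl member, a gap of 1.0 kcal/mol: too close to call. Between electronic energy and free energy the two barriers move by +9.7 kcal/mol (the 3-methoxyphenyl member) and +10.3 kcal/mol (the 4-cyanophenyl member); taken as the 4-cyanophenyl member's barrier less the 3-methoxyphenyl member's, the gap is -1.6 kcal/mol in electronic energy and -1.0 kcal/mol in free energy, a move of 0.6 kcal/mol. Over 251 counted pairs, made of 227 reactions of this class, the sizes of the moves have these medians: 9.8 kcal/mol for a barrier, 0.5 kcal/mol for a gap; for eight of ten gaps the move is 0.9 kcal/mol or less; 135 of the pairs have a gap that is called in electronic energy: in free energy the order is kept in 109 of these, turned round in none and too close to call in 26; the count takes in this pair too. When a further pair of the class is taken up, the gap in electronic energy stands for the gap in free energy, give or take 0.9 kcal/mol in eight cases of ten; against a gap's 0.5 kcal/mol, a barrier's own median move is 9.8 kcal/mol: twice as much or more; these numbers leave aside how near the harmonic treatment comes to the truth. This pair's gap moves by 0.6 kcal/mol, within the allowance of 0.9 kcal/mol; the pair's order, called in electronic energy, comes too close to call in free energy.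

How often such an estimate holds was counted on some computed cases of the class; for further cases it may hold less often.

On the same geometries the more reliable ωB97M-V/def2-TZVP gives electronic barriers of 30.0 kcal/mol for the 3-methoxyphenyl member and 29.3 kcal/mol for the 4-cyanophenyl member.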